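How high is the barrier of this step, and how close can a forecast from the structures alone come?

Let us begin with what the forecaster could see, and what not. It saw the structures as drawn, the bonds that change, the level, the medium and what was asked. It saw no number from the calculation. You can look at the same drawing: `N#C[C:2]#[N+:9][O-:8].N#C/[CH:6]=[CH:4]/C(F)(F)F>>N#C[C:2]1=[N:9][O:8][C@@H:6](C#N)[C@@H:4]1C(F)(F)F`.

The step drawn here, read from left to right, is a 1,3-dipolar cycloaddition of a nitrile oxide to an alkene. Partner A is `N#C[C:2]#[N+:9][O-:8]`, which bears C2, O8 and N9, and partner B is `N#C/[CH:6]=[CH:4]/C(F)(F)F`, which bears C4 and C6. Take the structures slowly. In partner A, a cyano group stands on C2, N9 carries a formal positive charge and O8 a formal negative charge. In partner B, a cyano group stands on C6 and a trifluoromethyl group on C4. Two bonds form, C2-C4 and O8-C6, and they close a five-membered ring of C2, N9, O8, C6 and C4. C2-N9 is drawn triple on the left and double on the right, while C4-C6 is drawn double on the left and single on the right.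

Now follow the forecaster. The forecaster reasoned that these cyano and trifluoromethyl groups would leave both partners electron-poor. It reasoned that neither frontier pairing would be especially favourable. It argued that the barrier should stand somewhat above that of an unsubstituted pair. It assumed that a linear dipole would need only bending distortion. The forecaster judged that the carbon end of the dipole would be the more reactive end. The forecaster expected both forming bonds to stay long at the transition state, with the carbon-carbon bond further along than the carbon-oxygen bond. It reasoned that the dipole would be only partly bent at that point. The forecaster concluded that the transition state would lie in the central region of the coordinate.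

Now to the calculation. The path runs in one stage, through a transition state with a single imaginary frequency of 400i cm-1. The optimised structure has a C2-C4 distance of 2.17 Å at the transition state, and the forecast of 2.20 Å for C2-C4 was 0.03 Å too long, which counts as a hit. The second forming bond appears as an O8-C6 distance of 2.33 Å; the forecast of 2.40 Å for O8-C6 was 0.07 Å too long, which counts as a hit. For scale, the product end of the path has a C2-C4 distance of 1.52 Å at the product end of the path and an O8-C6 distance of 1.46 Å.

The charges are IAO charges and the bond orders are of Wiberg's kind, in the IAO basis, at B3LYP-D3(BJ)/def2-SVP. With that in hand, how far have the bonds come? At the saddle point the two forming bonds show C2-C4 with a bond order of 0.32 at the transition state and O8-C6 with a bond order of 0.21. The bonds of the partners themselves stand as C2-N9 with a bond order of 1.98, C4-C6 with a bond order of 1.54 and N9-O8 with a bond order of 1.50. C2-C4 has covered 33% of the way to its product bond order, and O8-C6 has covered 23% of the way to its product bond order. On average the two forming bonds stand at 28% of their change in bond order. The same structure has a synchronicity of 0.83 at the transition state. The blind forecast that the transition state would be central does not hold: this is an early transition state.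

That leaves the energy, the first half of your question. Energies are given in electronic energy with zero-point energy at ωB97M-V/def2-TZVP//B3LYP-D3(BJ)/def2-SVP in the gas phase, unless something else is named, and a barrier is counted from the separated molecules. The step as a whole has a reaction energy of -41.0 kcal/mol in electronic energy with zero-point energy between the separate, relaxed molecules of the two sides at ωB97M-V/def2-TZVP//B3LYP-D3(BJ)/def2-SVP in the gas phase. To reach the saddle point, the molecules pay for their change of shape: the calculation puts down 19.0 kcal/mol of electronic energy to distort partner A into its transition-state shape at B3LYP-D3(BJ)/def2-SVP in the gas phase. Partner B asks for 6.3 kcal/mol of electronic energy to distort partner B into its transition-state shape at B3LYP-D3(BJ)/def2-SVP in the gas phase. Against this cost stands an electronic interaction energy of -14.8 kcal/mol between the two distorted partners at the transition state at B3LYP-D3(BJ)/def2-SVP in the gas phase. The 19.0 kcal/mol of electronic energy to distort partner A, the 6.3 kcal/mol of electronic energy to distort partner B and the electronic interaction energy of -14.8 kcal/mol between them add up to the barrier of 10.5 kcal/mol in electronic energy above the separated molecules at B3LYP-D3(BJ)/def2-SVP in the gas phase. Counted on the scale set out above, the climb comes out as a barrier of 14.5 kcal/mol in electronic energy with zero-point energy above the separated molecules at ωB97M-V/def2-TZVP//B3LYP-D3(BJ)/def2-SVP in the gas phase. The blind forecast of 13.0 kcal/mol for the barrier in electronic energy with zero-point energy above the separated molecules at ωB97M-V/def2-TZVP//B3LYP-D3(BJ)/def2-SVP in the gas phase was 1.5 kcal/mol too low, which counts as a hit.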